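`[N-:7]=[N+:2]=[O:6].CCC/[CH:3]=[CH:1]\C`

We start with what sits where. C3 and C1 share the double bond of the alkene, and each of them carries one hydrogen. C3 also bears a propyl group, a chain of three carbons, while C1 bears a methyl group. The other molecule is a chain of three atoms with no carbon in it: N7 at one end with a formal negative charge, N2 in the middle with a formal positive charge, O6 at the other end, and a double bond drawn on each side of N2. The two atoms at the ends of this chain are the ones that concern us, along with the two alkene carbons.

Let us write the step on the board as drawn: `[N-:7]=[N+:2]=[O:6].CCC/[CH:3]=[CH:1]\C>>CCC[C@@H:3]1[O:6][N:2]=[N:7][C@@H:1]1C`. As drawn, from left to right, this step is a 1,3-dipolar cycloaddition of nitrous oxide to an alkene.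

We read the two sides against each other. Two bonds form: O6-C3 and N7-C1. O6 ends up on the carbon with the propyl group, and N7 on the carbon with the methyl group. C3-C1 drops to a single bond, and O6-N2 drops to a single bond as well. The structure on the right holds a ring of five atoms. Inside it a double bond joins N2 and N7. The propyl group stays on C3 and the methyl group stays on C1, both outside that ring.

Two things are open for us: where the transition state lies on the path, and how high it stands. We fix our terms. What follows is electronic energy at B3LYP-D3(BJ)/def2-SVP in the gas phase, with each barrier counted from the complex of the two partners, wherever nothing else is named. By bond order is meant the Wiberg bond order in the IAO basis, by charge the IAO charge.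

Now we put our eye on O6-C3 and N7-C1 on the climb. Once 23% of the stretch of the path in which the bonds change lies behind, the electronic energy at B3LYP-D3(BJ)/def2-SVP in the gas phase has come to 21.9 kcal/mol above the complex of the two partners; O6-C3 measures 2.32 Å (bond order 0.14), N7-C1 measures 2.24 Å (0.19).

Where does the transition state lie? 44% of the stretch of the path in which the bonds change lies before the transition state. Judged by how far the bond changes have come at the transition state, 39% on average (under 40% early, over 60% late), the transition state is early; the per cent of the stretch says where it lies on the way, which is another measure. The path has a single stage.

How high does it stand? The climb comes out as a 25.9 kcal/mol barrier at B3LYP-D3(BJ)/def2-SVP in the gas phase, in electronic energy, above the complex of the two partners. Beside it stands a 30.0 kcal/mol barrier at ωB97M-V/def2-TZVP//B3LYP-D3(BJ)/def2-SVP in the gas phase, in electronic energy, above the complex of the two partners.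

Past the transition state we look again at O6-C3 and N7-C1. Once 95% of the stretch of the path in which the bonds change lies behind, the electronic energy at B3LYP-D3(BJ)/def2-SVP in the gas phase has come to 0.3 kcal/mol above the complex of the two partners; O6-C3 measures 1.62 Å (bond order 0.81), N7-C1 measures 1.54 Å (0.92). The point at 95% of that stretch is not the path's end: its energy stands 6.0 kcal/mol above the minimum at the product end of the path. The step as a whole has a -5.7 kcal/mol reaction energy at B3LYP-D3(BJ)/def2-SVP in the gas phase, in electronic energy, between the minima at the two ends of the path.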